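`CC[C:7]1=[CH:6][C@H:2]([B:3](C)C)[CH:4]=[CH:1]1`

We start with what the drawing gives us: a five-membered carbon ring with a dimethylboryl group and a hydrogen on C2 and an ethyl group on C7. C2 has C4 and C6 as its ring neighbours, and in the reactant as drawn C4 is double-bonded to C1 and C6 to C7. Here is the step: `CC[C:7]1=[CH:6][C@H:2]([B:3](C)C)[CH:4]=[CH:1]1>>CC[C:7]1=[CH:1][C@@H:4]([B:3](C)C)[CH:2]=[CH:6]1`. Reading across, B3-C2 breaks and B3-C4 forms, so the boron passes from C2 to its neighbour C4. The ethyl group stays on C7. C4-C1 drops to a single bond and C7-C6 drops to a single bond, while C2-C6 rises to a double bond and C1-C7 rises to a double bond. As drawn, from left to right, this step is a [1,5]-sigmatropic shift of a boryl group around a cyclopentadiene ring. The two sides of this step are mirror images of one molecule, which a drawing without stereo marks does not show: the step is degenerate.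

We optimise the saddle point and the minima on both sides at B3LYP-D3(BJ)/def2-SVP in the gas phase, and every other level on our board is a single point on those geometries. How high is the passage of the boron from C2 to C4? And how far does that number differ from level to level?

Unless something else is named, an energy here is an electronic energy at B3LYP-D3(BJ)/def2-SVP in the gas phase, and a barrier is counted from the reactant at its lowest located minimum. We begin with the level that located the saddle point, where the calculation gives a barrier of 5.3 kcal/mol in electronic energy above the reactant at its lowest located minimum at B3LYP-D3(BJ)/def2-SVP in the gas phase. The second line on the board carries a barrier of 5.4 kcal/mol in electronic energy above the reactant at its lowest located minimum at B3LYP/6-31G(d)//B3LYP-D3(BJ)/def2-SVP in the gas phase. With another functional on that basis set, we write down a barrier of 3.5 kcal/mol in electronic energy above the reactant at its lowest located minimum at M06-2X/6-31G(d)//B3LYP-D3(BJ)/def2-SVP in the gas phase. A further functional on a further basis set brings a barrier of 3.4 kcal/mol in electronic energy above the reactant at its lowest located minimum at PBE0-D3(BJ)/def2-TZVP//B3LYP-D3(BJ)/def2-SVP in the gas phase. The last functional on the board comes with two basis sets. With the first of them we have a barrier of 4.7 kcal/mol in electronic energy above the reactant at its lowest located minimum at ωB97X-D/def2-SVP//B3LYP-D3(BJ)/def2-SVP in the gas phase. With the second we have a barrier of 5.6 kcal/mol in electronic energy above the reactant at its lowest located minimum at ωB97X-D/def2-TZVP//B3LYP-D3(BJ)/def2-SVP in the gas phase.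

Now the energy of the whole step. The computed value on our top line is a reaction energy in electronic energy between the separate, relaxed molecules of the two sides at B3LYP-D3(BJ)/def2-SVP in the gas phase that comes to 0.0 kcal/mol. At the other end of the board stands a reaction energy in electronic energy between the separate, relaxed molecules of the two sides at ωB97X-D/def2-TZVP//B3LYP-D3(BJ)/def2-SVP in the gas phase that comes to 0.0 kcal/mol.

Next come the shifts, each taken against the level of the optimisation, in the order of the board. For the second line, going from B3LYP-D3(BJ)/def2-SVP to B3LYP/6-31G(d)//B3LYP-D3(BJ)/def2-SVP, in electronic energy in the gas phase, moves the barrier, counted from the reactant at its lowest located minimum, by 0.1 kcal/mol, which counts as about the same. On the third line, going from B3LYP-D3(BJ)/def2-SVP to M06-2X/6-31G(d)//B3LYP-D3(BJ)/def2-SVP, in electronic energy in the gas phase, lowers the barrier, counted from the reactant at its lowest located minimum, by 1.8 kcal/mol. On the fourth, going from B3LYP-D3(BJ)/def2-SVP to PBE0-D3(BJ)/def2-TZVP//B3LYP-D3(BJ)/def2-SVP, in electronic energy in the gas phase, lowers the barrier, counted from the reactant at its lowest located minimum, by 1.9 kcal/mol. For the fifth, going from B3LYP-D3(BJ)/def2-SVP to ωB97X-D/def2-SVP//B3LYP-D3(BJ)/def2-SVP, in electronic energy in the gas phase, moves the barrier, counted from the reactant at its lowest located minimum, by 0.6 kcal/mol, which counts as about the same. On the sixth line, going from B3LYP-D3(BJ)/def2-SVP to ωB97X-D/def2-TZVP//B3LYP-D3(BJ)/def2-SVP, in electronic energy in the gas phase, moves the barrier, counted from the reactant at its lowest located minimum, by 0.3 kcal/mol, which counts as about the same.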